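`CO[C:3]1=[CH:11][C@@H:9]2[CH:6]=[CH:5][C@@:10]1(C)[C:7](=O)[O:4]2>>CO[c:3]1[c:10](C)[cH:5][cH:6][cH:9][cH:11]1.O=[C:7]=[O:4]`

`C[C@@:10]12[CH:5]=[CH:6][C@@H:9]([O:4][C:7]1=O)[CH:11]=[C:3]2C(F)(F)F>>C[c:10]1[cH:5][cH:6][cH:9][cH:11][c:3]1C(F)(F)F.O=[C:7]=[O:4]`

Read from left to right, both reactions drawn here are of one class: each is a retro-Diels-Alder loss of carbon dioxide from the bicyclic adduct of a 2-pyrone and an alkyne.

The two reactions differ at one position: C3 carries a methoxy group in the methoxy member and a trifluoromethyl group in the trifluoromethyl member. Each reactant is a bridged lactone, a six-membered carbocycle spanned by a two-atom bridge. That bridge is the ester unit: C7, which bears the carbonyl oxygen, is bonded to the bridgehead carbon C10, and O4 is bonded to the bridgehead carbon C9. C10 also carries a methyl group, and the ring holds the double bonds C3-C11 and C5-C6. Two bonds break, C10-C7 and C9-O4, and none forms between atoms that were apart. The varied group is on neither of these bonds: C3 loses no bond of its own, and it is bonded directly to C10, one of the atoms that does, while C11 stands between it and C9. The products are carbon dioxide, made of C7, O4 and the carbonyl oxygen, and a benzene ring built from the six ring carbons, in which the methyl group on C10 and the group on C3 stand on neighbouring atoms.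

Both levels use one set of geometries, optimised at B3LYP-D3(BJ)/def2-SVP; every barrier below is an electronic energy in the gas phase; the two barriers have the same kind of zero: the reactant at its lowest located minimum; a gap is called only where it is larger than 1.0 kcal/mol. The methoxy member comes to a barrier of 12.4 kcal/mol at B3LYP-D3(BJ)/def2-SVP, the trifluoromethyl member to one of 14.9 kcal/mol, a gap of 2.5 kcal/mol with the methoxy member as the lower. At ωB97M-V/def2-TZVP one finds a barrier of 17.2 kcal/mol for the methoxy member and of 20.1 kcal/mol for the trifluoromethyl member; the methoxy member's is the lower by 2.9 kcal/mol. The barriers move by +4.8 kcal/mol for the methoxy member and by +5.2 kcal/mol for the trifluoromethyl member between B3LYP-D3(BJ)/def2-SVP and ωB97M-V/def2-TZVP; the gap, the trifluoromethyl member's barrier less the methoxy member's, goes from +2.5 kcal/mol to +2.9 kcal/mol: a move of 0.4 kcal/mol. For the 329 pairs counted in this class, which 247 reactions make up, by size, the median move is 4.9 kcal/mol for a barrier and 0.2 kcal/mol for a gap, and eight gaps of ten move by 0.4 kcal/mol or less; of the 129 pairs whose gap is called at B3LYP-D3(BJ)/def2-SVP, the order at ωB97M-V/def2-TZVP is the same in 118, the reverse in none and too close to call in 11; the class's count takes in this pair too. With a further pair of the class in view, the estimate of the gap at ωB97M-V/def2-TZVP is the gap at B3LYP-D3(BJ)/def2-SVP, to within 0.4 kcal/mol in eight cases of ten; the barriers themselves move at least twice as far: 4.9 kcal/mol in the median against 0.2 kcal/mol; the 0.4 kcal/mol comes from the spread of the gaps' moves and says nothing of the error of either level. The gap of this pair moves by 0.4 kcal/mol, which lies within the 0.4 kcal/mol that covers eight cases of ten; the methoxy member has the lower barrier at B3LYP-D3(BJ)/def2-SVP and at ωB97M-V/def2-TZVP alike: the order holds.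

How often such an estimate holds was counted on some computed cases of the class; for further cases it may hold less often.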